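The forecaster was shown the drawn structures of this step, the list of bonds that change, the level and the medium, and none of the numbers of the calculation. The step as drawn is `OC[C:1](OC[CH3:8])=[O:3]>>OC[C@@:1]1([OH:3])OC[CH2:8]1`. On the left stands an ester: C1 is the carbonyl carbon, double-bonded to O3, and it carries a hydroxymethyl group and the oxygen of an ethoxy group. C8 is the terminal carbon of that ethoxy group, and H8 is one of its three hydrogens. On the right, C8 is bonded to C1, so a four-membered ring closes through C1, the ring oxygen, the methylene carbon next to that oxygen, and C8. O3 now carries the former H8 as a hydroxyl group on C1, beside the hydroxymethyl group. Two bonds form, C8-C1 and O3-H8; C8-H8 breaks, and C1-O3 drops to a single bond.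

The forecaster pictured C1, O3, H8 and C8 changing partners at once in a tight cycle. The forecaster reasoned that H8 would leave an unactivated carbon whose bond to hydrogen should be strong. It expected H8 to cross a small cycle in a bent arrangement. The forecaster argued that the carbonyl pi bond would be given up for a four-membered ring. It inferred that the product would lie considerably above the open ester in energy. The forecaster assumed a barrier in the range of unassisted hydrogen shifts of this bent kind, with the cost of the ring added. The forecaster concluded that such a strongly endothermic step should have a late transition state resembling the product. In that structure C8-C1 would be somewhat longer than a finished single bond. O3-H8 would be noticeably longer than a settled hydroxyl bond and much shorter than a nonbonded contact.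

Now the calculation. For all that comes next, the level is ωB97M-V/def2-TZVP//B3LYP-D3(BJ)/def2-SVP in the gas phase and the energies are given in electronic energy, unless something else is named; a barrier is counted from the minimum at the reactant end of the path. The overall change comes out as a 25.6 kcal/mol reaction energy in electronic energy between the minima at the two ends of the path at ωB97M-V/def2-TZVP//B3LYP-D3(BJ)/def2-SVP in the gas phase. The step itself requires a 96.4 kcal/mol barrier in electronic energy above the minimum at the reactant end of the path at ωB97M-V/def2-TZVP//B3LYP-D3(BJ)/def2-SVP in the gas phase. The blind forecast of 75.0 kcal/mol for the barrier in electronic energy above the minimum at the reactant end of the path at ωB97M-V/def2-TZVP//B3LYP-D3(BJ)/def2-SVP in the gas phase came out 21.4 kcal/mol too low.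

The geometry comes next. The finished ring has C8-C1 at 1.54 Å at the product end of the path, and the optimised saddle point has C8-C1 at 2.42 Å at the transition state. The forecast of 2.05 Å for C8-C1 came out 0.37 Å too short. The new hydroxyl group of the product has O3-H8 at 0.97 Å at the product end of the path, and the saddle point has O3-H8 at 1.00 Å at the transition state. The forecast of 1.35 Å for O3-H8 came out 0.35 Å too long. The bond that breaks starts from C8-H8 at 1.10 Å at the reactant end of the path, and the saddle point has C8-H8 at 1.98 Å at the transition state.

Lengths alone leave open how much of each bond remains. Charges are IAO charges and bond orders are Wiberg bond orders in the IAO basis, at B3LYP-D3(BJ)/def2-SVP. The saddle point carries C8-C1 with a bond order of 0.32 at the transition state, O3-H8 with a bond order of 0.70 and C8-H8 with a bond order of 0.10. The carbon-oxygen link of the ester group appears as C1-O3 with a bond order of 1.18. For the terminal carbon, the reactant has C8 with a charge of -0.39 e at the reactant end of the path, and the saddle point has C8 with a charge of -0.64 e at the transition state. For the migrating hydrogen, the reactant has H8 with a charge of 0.14 e at the reactant end of the path, and the saddle point has H8 with a charge of 0.37 e at the transition state.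

The same bond orders give the progress of each bond. C8-C1 has covered 32% of the way to its product bond order. O3-H8 has covered 82% of the way to its product bond order. C8-H8 has covered 89% of the way to its product bond order. On average the three forming and breaking bonds stand at 68% of their change in bond order, with a synchronicity of 0.74 at the transition state. The path runs in one stage. Along the path C8-H8 and O3-H8 change together, and along the path C8-C1 lags behind O3-H8. The blind forecast that the transition state would be late holds: this is a late transition state.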